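`C/[CH:8]=[CH:1]/[CH2:2][O:4]/[CH:9]=[CH:6]\C1CC1>>C[C@H:8]([CH:1]=[CH2:2])[C@H:6](C1CC1)[CH:9]=[O:4]`

`COC(OC)/[CH:6]=[CH:9]\[O:4][CH2:2]/[CH:1]=[CH:8]/C>>COC(OC)[C@@H:6]([C@H:8](C)[CH:1]=[CH2:2])[CH:9]=[O:4]`

Taken from left to right as drawn, the one reaction is a Claisen-type [3,3]-sigmatropic rearrangement of an allyl vinyl or allyl aryl ether, sulfide or amine and so is the other.

The single change between the two structures is the group on C6: the cyclopropyl member carries a cyclopropyl ring there, and the dimethoxymethyl member carries a carbon bearing two methoxy groups and one hydrogen. On the left-hand side of each reaction stands an open-chain ether. Its oxygen, O4, is bonded to C2 and to C9. C2 is a methylene carbon joined to C1, C1 is double-bonded to C8, and C8 bears a methyl group. C9 is double-bonded to C6. On the right-hand side of each reaction stands an aldehyde with C9 as its carbonyl carbon and a terminal alkene between C1 and C2. The right-hand side has a new bond, C6-C8, and O4-C2 is gone. C9-O4 and C2-C1 each rise to a double bond, while C6-C9 and C1-C8 each drop to a single bond. The varied group sits directly on C6 on both sides, and so on an atom whose bonds change. On the left-hand side, C6 is the alkene carbon at the end of the vinyl ether unit; on the right-hand side, it is bonded to C8 and C9 and still carries the group.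

Lower means more negative or less positive, and a lower member is named only where the two differ by more than 1.0 kcal/mol; both reaction energies are defined alike: the difference between the reactant and the product, each at its lowest located minimum, with the left-hand side subtracted; gas phase and electronic energy are common to the four reaction energies; reactants and products keep the structures optimised at B3LYP-D3(BJ)/def2-SVP, at whichever level their energy is computed.

For the reaction energy at B3LYP/def2-SVP the calculation returns -9.7 kcal/mol for the cyclopropyl member and -13.5 kcal/mol for the dimethoxymethyl member: the dimethoxymethyl member is lower in reaction energy by 3.8 kcal/mol.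

The cyclopropyl member has a reaction energy of -13.4 kcal/mol at B3LYP-D3(BJ)/def2-SVP, the dimethoxymethyl member one of -15.7 kcal/mol; the dimethoxymethyl member's reaction energy is the lower of the two, by 2.3 kcal/mol.

Subtracting the cyclopropyl member's reaction energy from the dimethoxymethyl member's gives the energy of a formal exchange: the dimethoxymethyl member's reaction forwards, the cyclopropyl member's backwards.

Between B3LYP/def2-SVP and B3LYP-D3(BJ)/def2-SVP the shifts in reaction energy are -3.7 kcal/mol for the cyclopropyl member, -2.2 kcal/mol for the dimethoxymethyl member; with its sign, the difference is -3.8 kcal/mol before and -2.3 kcal/mol after the change, 1.5 kcal/mol apart.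

In this class, where 1,479 pairs of 1,517 reactions are counted, the median shift of a reaction energy is 1.5 kcal/mol in size, the median change of a difference 0.7 kcal/mol; eight in ten differences change by 1.5 kcal/mol or less; ranking is possible at B3LYP/def2-SVP for 1,088 pairs: at B3LYP-D3(BJ)/def2-SVP the ranking comes out the same in 931, opposite in 5, too close to call in 152; that count includes this pair.

If the pair is a new one of this class, the difference at B3LYP-D3(BJ)/def2-SVP can be put equal to the one at B3LYP/def2-SVP, a rule that is off by 1.5 kcal/mol or less eight times out of ten; of the 1,088 ranked pairs the ranking survives in 931; single reaction energies are shifted at least twice as much, 1.5 kcal/mol against 0.7 kcal/mol in the median; the accuracy of either level is not what these counts test.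

The rule, applied to this pair, misses by 1.5 kcal/mol, within the 1.5 kcal/mol allowed; at B3LYP/def2-SVP as at B3LYP-D3(BJ)/def2-SVP, the lower reaction energy belongs to the dimethoxymethyl member.

How often such an estimate holds was counted on some computed cases of the class; for further cases it may hold less often.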